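Question: for the addition shown as `CC[C:2]#[N+:3][O-:8].CO[C:7]1=[CH:4]CCC1=O>>CC[C:2]1=[N:3][O:8][C@@:7]2(OC)C(=O)CC[C@@H:4]12`, how high is the barrier, how long are the two forming bonds at the saddle point, and where along the path does the transition state lie?

The forecaster pictured a cycloaddition in which the two molecules would meet over the ring double bond and close both new bonds in a single transition state. The forecaster reasoned that C4 should be the more electrophilic and more open end of the enone. It mistook the carbon end of the nitrile oxide for the more nucleophilic end, which in that molecule is the oxygen, and so reasoned that C2 would find in C4 the better electronic partner. The forecaster thought that the contact of O8 with C7 would be held back by the methoxy group and the carbonyl group on C7. One would therefore expect the C2-C4 contact to be the shorter of the two at the saddle point and the O8-C7 contact to be the longer one. The forecaster argued that the methoxy group would partly offset the pull of the carbonyl group, so that the polarity match should be moderate and the barrier should stay near the generic value for additions of this kind. It reasoned that the electronic climb would be small, but that bringing two free molecules into one should add an entropy penalty to the free energy. The forecaster judged the reaction to be strongly exergonic and the new bonds to be still long, so the transition state should lie on the early side.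

Now the structures and the calculation. To fix the names, partner A is `CC[C:2]#[N+:3][O-:8]`, which bears C2, N3 and O8, and partner B is `CO[C:7]1=[CH:4]CCC1=O`, which bears C4 and C7. As drawn, C2-C4 forms and O8-C7 forms, and the reacting atoms C2, N3, O8, C7 and C4 make up a ring of five atoms. The product carries this new ring fused to the five-membered carbon ring of partner B, with the methoxy group still on C7.

The geometry comes before the energy. The optimised saddle point has a C2-C4 distance of 2.16 Å at the transition state. On this carbon-carbon contact, the forecast of 2.15 Å for C2-C4 was 0.01 Å too short, which counts as a hit. The other contact is found with an O8-C7 distance of 2.57 Å. The forecast of 2.45 Å for O8-C7 was 0.12 Å too short, which counts as a hit. For reference, the finished ring has a C2-C4 distance of 1.51 Å at the product end of the path and an O8-C7 distance of 1.45 Å.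

The energy is the next question, and its convention has to be fixed: the level is PBE0-D3(BJ)/def2-TZVP//B3LYP-D3(BJ)/def2-SVP in the gas phase and the energies are given in free energy (low modes after Grimme, 1 atm), unless something else is named; a barrier is counted from the separated molecules. The climb splits into parts for the two molecules: the 16.3 kcal/mol of electronic energy to distort partner A, the 5.1 kcal/mol of electronic energy to distort partner B and the electronic interaction energy of -16.7 kcal/mol between them add up to the barrier of 4.7 kcal/mol in electronic energy above the separated molecules at B3LYP-D3(BJ)/def2-SVP in the gas phase. Once the thermal terms are included, the calculation gives a barrier in free energy (low modes after Grimme, 1 atm) above the separated molecules at PBE0-D3(BJ)/def2-TZVP//B3LYP-D3(BJ)/def2-SVP in the gas phase that comes to 24.1 kcal/mol. Concerning this height, the blind forecast of 25.0 kcal/mol for the barrier in free energy (low modes after Grimme, 1 atm) above the separated molecules at PBE0-D3(BJ)/def2-TZVP//B3LYP-D3(BJ)/def2-SVP in the gas phase was 0.9 kcal/mol too high, which counts as a hit. The far side of the path lies at a -23.0 kcal/mol reaction energy in free energy (low modes after Grimme, 1 atm) between the separate, relaxed molecules of the two sides at PBE0-D3(BJ)/def2-TZVP//B3LYP-D3(BJ)/def2-SVP in the gas phase.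

What remains is how far the bonds have come at the saddle point. Here charges are IAO charges and bond orders are Wiberg bond orders in the IAO basis, at B3LYP-D3(BJ)/def2-SVP. By this count, C2-C4 has made 31% of its change in bond order at the transition state, and O8-C7 has made 13% of its change in bond order. Over both contacts, the two forming bonds have made 22% of their change in bond order on average. As to the position of the saddle point along the path, the blind forecast that the transition state would be early holds: the transition state is early.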